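`FC(F)(F)c1cccc[n:8]1.C[C@:1]1(C(F)(F)F)[O:5][O:3]1`

I start with the bonds. N8-O5 has to form. O5-O3 has to break, and O5-C1 has to break as well. That makes one bond made and two broken, in this step: `FC(F)(F)c1cccc[n:8]1.C[C@:1]1(C(F)(F)F)[O:5][O:3]1>>FC(F)(F)c1cccc[n+:8]1[O-:5].C[C:1](C(F)(F)F)=[O:3]`. The step drawn here, read from left to right, is an oxidation of a pyridine at nitrogen to its N-oxide by a dioxirane.

Now the partners. The pyridine `FC(F)(F)c1cccc[n:8]1` is a six-membered ring with one trifluoromethyl group. That group stands on the carbon next to N8. The dioxirane `C[C:1]1(C(F)(F)F)[O:5][O:3]1` is a three-membered ring of one carbon and two oxygens. Its carbon is C1, and C1 carries a methyl group and a trifluoromethyl group. O3 and O5 are bonded to each other and to C1.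

On the right side, `[O-:5][n+:8]1ccccc1C(F)(F)F` has O5 bonded to N8. N8 has a positive formal charge there, and O5 a negative one. In `C[C:1](=[O:3])C(F)(F)F` O3 remains on C1, and O3-C1 rises to a double bond. So O5 is the atom that changes partners. I commit to tracking O5.

For the energies, unless something else is named, barriers are counted from the complex of the two partners and given in electronic energy, in the gas phase, at B3LYP-D3(BJ)/def2-SVP. For the bonds, by bond order is meant the Wiberg bond order in the IAO basis, by charge the IAO charge.

I watch the three bonds at O5. In the calculation, at 2% of the stretch of the path in which the bonds change, the electronic energy at B3LYP-D3(BJ)/def2-SVP in the gas phase is 6.9 kcal/mol above the complex of the two partners, with N8-O5 at 2.21 Å (bond order 0.10), O5-O3 at 1.56 Å (0.86), O5-C1 at 1.37 Å (0.94).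

Where does the transition state lie? The transition state comes at 44% of the stretch of the path in which the bonds change. How high does it stand? The calculation gives a 17.1 kcal/mol barrier at B3LYP-D3(BJ)/def2-SVP in the gas phase, in electronic energy, above the complex of the two partners. Beside it stands a 25.4 kcal/mol barrier at ωB97M-V/def2-TZVP//B3LYP-D3(BJ)/def2-SVP in the gas phase, in electronic energy, above the complex of the two partners. Is that transition state early or late? At the transition state the three forming and breaking bonds stand, on average, at 40% of their change in bond order; under 40% counts as early and over 60% as late, so it is central; the per cent of the stretch measures something else, the place on the way.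

I check the three bonds at O5 again. Next on the path, at 50% of the stretch of the path in which the bonds change, the electronic energy at B3LYP-D3(BJ)/def2-SVP in the gas phase is 16.2 kcal/mol above the complex of the two partners, with N8-O5 at 1.68 Å (bond order 0.67), O5-O3 at 2.04 Å (0.32), O5-C1 at 1.56 Å (0.66).

The point at 50% of that stretch is not the path's end: its energy stands 49.4 kcal/mol above the minimum at the product end of the path. The step comes out with a -33.2 kcal/mol reaction energy at B3LYP-D3(BJ)/def2-SVP in the gas phase, in electronic energy, between the minima at the two ends of the path.

Do O5-O3 and O5-C1 change together or one after the other? Along the path O5-O3 changes before O5-C1. I want a mark on the path for each of the three bonds at O5. O5-O3 has made half of its change by 38% of the stretch of the path in which the bonds change. O5-C1 has made half of its change by 61% of that stretch. N8-O5 has made half of its change by 49% of that stretch.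

I close on the profile. The path has a single stage.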